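Student: How does this four-membered lactam come apart, and how high is its barrier?

Tutor: Let us read the drawing as it stands: `C[C@H:6]1[NH:9][C:3](=O)[CH2:2]1>>C[CH:6]=[CH2:2].O=[C:3]=[NH:9]`. C6 carries a methyl group and one hydrogen, C2 is a methylene group, C3 is the carbonyl carbon, and N9 carries one hydrogen. A carbon-carbon bond breaks, a carbon-nitrogen bond breaks, a carbon-carbon single bond becomes a double bond and a carbon-nitrogen single bond becomes a double bond: this step and the other members of its class, steps that start from one molecule, taken from two public data sets and computed anew, share this pattern of bonds. The sorting looks at the changing bonds and at which of them share an atom, at nothing beyond in the molecule; the members hold up to 9 non-hydrogen atoms.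

The reactant, `C[C@@H:6]1[CH2:2][C:3](=O)[NH:9]1`, is one molecule, a cyclic amide whose ring runs from N9 through C3 and C2 to C6 and back to N9. Two ring bonds break, C2-C3 and C6-N9; they stand opposite each other and share no atom. C6-C2 rises to a double bond, and N9-C3 rises to a double bond. At the saddle point C2, C3, N9 and C6 form a ring of four atoms. Two molecules result. Propene, `[CH2:2]=[CH:6]C`, holds the new double bond between C6 and C2, and C6 now bears no nitrogen. Isocyanic acid, `[NH:9]=[C:3]=O`, holds the new double bond between N9 and C3, and C3 now bears no carbon.

Both barriers count from the minimum at the reactant end of the path, at B3LYP-D3(BJ)/def2-SVP in the gas phase, with geometries and harmonic frequencies of that level; in this class one molecule passes through the saddle point. Vibrations keep half a quantum each even at absolute zero: the zero-point energy; its change on the way to the saddle point goes into the barrier. With zero-point energy the barrier of this step reads 46.8 kcal/mol, in electronic energy 49.7 kcal/mol: they differ by the correction, -2.9 kcal/mol. 77 of this class's steps give a median correction of -3.1 kcal/mol; their middle four fifths span -3.9 kcal/mol to -1.9 kcal/mol; the step told here lies inside that range. A margin of 1.2 kcal/mol around the electronic barrier less 3.1 kcal/mol took in at least four in five of these steps: keep it for a further step. The rule's answer for this step is 46.6 kcal/mol, the calculated barrier 46.8 kcal/mol; they part by 0.2 kcal/mol: inside the margin.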